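At the reactant end of the path, two molecules stand as drawn on the left of this scheme: `C[N+:7](=[CH2:9])[N-:2]C(=O)C(F)(F)F.C[C:3]#[C:6]C(F)F>>C[N:7]1[CH2:9][C:3](C)=[C:6](C(F)F)[N:2]1C(=O)C(F)(F)F`. As drawn, from left to right, this step is a 1,3-dipolar cycloaddition of an azomethine imine to an alkyne.

In `[CH2:9]=[N+:7](C)[N-:2]C(=O)C(F)(F)F` the central nitrogen N7 carries a methyl group and a formal positive charge, and a double bond joins it to the methylene carbon C9. Its other neighbour, N2, carries a formal negative charge and the trifluoroacetyl group. In `C[C:3]#[C:6]C(F)F` the triple bond C3-C6 has a methyl group on C3 and a difluoromethyl group on C6. Across the arrow, in `C[C:3]1=[C:6](C(F)F)[N:2](C(=O)C(F)(F)F)[N:7](C)[CH2:9]1`, two bonds form, C9-C3 and N2-C6, and they close a five-membered ring of N7, C9, C3, C6 and N2. The methylene carbon thus meets the alkyne carbon with the methyl group, and N2 meets the alkyne carbon with the difluoromethyl group. C9-N7 drops to a single bond, C3-C6 stays in the ring as its double bond, and both formal charges are gone. N7 and N2 stay bonded to each other and become ring neighbours. The drawing names these changes; it leaves open the energy they cost and the place on the path where the energy peaks.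

Following these atoms along the path takes two conventions. What follows is electronic energy at B3LYP-D3(BJ)/def2-SVP in the gas phase, with each barrier counted from the complex of the two partners, wherever nothing else is named. By bond order is meant the Wiberg bond order in the IAO basis, by charge the IAO charge. Along the path the bonds change in one stage. The atoms to look at along the path are C9 and C3 on the one hand, N2 and C6 on the other. 1% into the stretch of the path in which the bonds change, the electronic energy at B3LYP-D3(BJ)/def2-SVP in the gas phase stands at 5.9 kcal/mol above the complex of the two partners; C9-C3 is 2.78 Å long (bond order 0.05), N2-C6 is 2.61 Å long (0.05).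

Where does the transition state lie? The transition state comes at 34% of the stretch of the path in which the bonds change. How high does that point stand? The calculation gives a 10.3 kcal/mol barrier at B3LYP-D3(BJ)/def2-SVP in the gas phase, in electronic energy, above the complex of the two partners. Beside it stands a 12.2 kcal/mol barrier at ωB97M-V/def2-TZVP//B3LYP-D3(BJ)/def2-SVP in the gas phase, in electronic energy, above the complex of the two partners. How far have the two forming bonds come by then? The two forming bonds have made 23% of their change in bond order at the transition state, on average: by that measure (under 40% early, over 60% late) it is early; where it lies on the way, in per cent of the stretch, is another measure.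

C9-C3 and N2-C6 are the bonds to read at that point. 34% into the stretch of the path in which the bonds change, the electronic energy at B3LYP-D3(BJ)/def2-SVP in the gas phase stands at 10.3 kcal/mol above the complex of the two partners; C9-C3 is 2.32 Å long (bond order 0.26), N2-C6 is 2.30 Å long (0.21). At 34% of that stretch the path is not yet at its end: the energy there lies 71.3 kcal/mol above the minimum at the product end of the path. The computed step has a reaction energy of -61.0 kcal/mol at B3LYP-D3(BJ)/def2-SVP in the gas phase, in electronic energy, between the minima at the two ends of the path.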